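I read the groups off the drawing: `C1CN(C(=O)c2ccc(c(N(C([C@](O)(C(F)(F)F)C)=O)C[CH:7]=[CH2:2])[c:3]2)Cl)CCC1>>N1(C(=O)c2ccc(Cl)c3N(C[C@H:7]([CH2:2])[c:3]23)C([C@](C(F)(F)F)(C)O)=O)CCCCC1`. C3 is the radical carbon of the arene. One neighbour of C3 is the ring carbon bearing the nitrogen. The other neighbour bears the piperidine amide. The nitrogen carries the allyl group, whose internal carbon is C7 and whose terminal methylene is C2. It also carries the acyl group with the trifluoromethyl substituent. A chlorine sits on the other ring carbon next to the nitrogen-bearing one.

Now the bonds. C7-C3 forms. C2-C7 falls to a single bond. In the product C2 carries the radical. The change drawn is an attack of an aryl radical on an allyl group that closes a five-membered ring.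

From the structures the forecaster reasoned that the unpaired electron receives no delocalization from the ring. It thought the radical highly reactive, so the addition should be very fast. The forecaster assumed that the reactant holds the alkene near the radical, so only a slight penalty should remain. It reasoned that the new carbon-carbon bond is much stronger than the pi bond it replaces, so the step should be strongly exothermic. From that it expected an early transition state with a long forming bond. The forecaster judged that the tether would shorten that separation only slightly.

Now the transition state. The optimised structure has C7-C3 at 2.31 Å in the transition structure. I set the product beside it: a C7-C3 distance of 1.52 Å at the path's end. The blind forecast of 2.29 Å for C7-C3 in the transition structure is 0.02 Å shorter than the calculated value.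

Now for C2-C7. I line up three pictures: a C2-C7 distance of 1.32 Å at the reactant end of the path, a C2-C7 distance of 1.34 Å at the saddle point and a C2-C7 distance of 1.48 Å at the end of the path.

How high is the climb? Behind both geometries and energies stands OrbMol v2 (a neural network potential). I now need an energy: energies are gas-phase electronic energy, counted from the reactant-side minimum. The step faces a 5.6 kcal/mol barrier. The blind guess of 5.5 kcal/mol for the barrier lies 0.1 kcal/mol under the calculated value. A single initial conformer stands behind the barrier.

And the balance of the step? I find a -32.7 kcal/mol reaction energy, between the two end minima. The potential aims to copy ωB97M-V/def2-TZVPD.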